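Notes to self on the tert-butyl shift `C/[C:6](=[N:9]\N)[N:2](C)[C:7](C)(C)C>>C/[C:6]([N:9](N)[C:7](C)(C)C)=[N:2]/C`. What the forecaster could see: the two drawn structures, the list of bonds that change, the level and the medium. What it could not see: any number from the calculation.

The structures, read plainly. In the reactant `C/[C:6](=[N:9]\N)[N:2](C)[C:7](C)(C)C`, C7 is the central carbon of the tert-butyl group and is bonded to N2, which also bears a methyl group and is bonded to C6. C6 carries a methyl group and is drawn with a double bond to N9, and N9 bears an amino group. In the product `C/[C:6]([N:9](N)[C:7](C)(C)C)=[N:2]/C`, C7 is bonded to N9. Between the two pictures C7-N9 forms and C7-N2 breaks. Going by the drawings, N2-C6 rises to a double bond and C6-N9 drops to a single bond. The reacting atoms N2, C6, N9 and C7 make a ring of four atoms at the transition state.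

Now the forecast. The forecaster reasoned that a tightly bonded four-membered arrangement would be electronically disfavoured for an alkyl shift of this kind. It reasoned that the tertiary carbon would migrate as a cation-like fragment bridging the two nitrogens. The forecaster thought the three methyl groups on the migrating carbon would stabilise such a fragment, but it expected the separation of charge in the gas phase to be costly. From that cost the forecaster inferred its value for the barrier. The forecaster pictured the fragment between two alike nitrogen atoms, so it expected both partial bonds to be stretched beyond a normal single bond. The breaking bond was guessed a touch shorter than the forming one. The forecaster argued that the energy change of the step would be slight and that the bridging arrangement would be symmetric, so it expected a central transition state.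

Next, what the calculation gives. For the geometry, the saddle point shows 2.35 Å for C7-N9 and 2.37 Å for C7-N2 at the transition state. A word on definitions: the bond orders are of Wiberg's kind, in the IAO basis and the charges are IAO charges, at B3LYP-D3(BJ)/def2-SVP on the data set's geometries. The two partial bonds to the migrating carbon come out as C7-N9 with a bond order of 0.31 at the transition state and C7-N2 with a bond order of 0.30. In the amidine backbone the calculation gives N2-C6 with a bond order of 1.50 and C6-N9 with a bond order of 1.41. The charges at the three atoms of interest are 0.20 e on C7, -0.36 e on N2 and -0.29 e on N9. On how far each bond has come: C7-N9 has made 33% of its change in bond order, and C7-N2 has made 70% of its change in bond order. As a mean, on average the two forming and breaking bonds stand at 51% of their change in bond order.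

For the energies, the convention: energies are given in electronic energy at B3LYP-D3/TZVP in the gas phase, unless something else is named, and a barrier is counted from the reactant as the data set optimised it on its own. Bond orders and charges are ours, at B3LYP-D3(BJ)/def2-SVP on the geometries of the RGD1 data set; the energies are that set's own, at B3LYP-D3/TZVP; the set assigned the saddle point to this reaction with a trained classifier, and it reports no path followed from it at a DFT level. The calculation gives a 57.7 kcal/mol barrier in electronic energy at B3LYP-D3/TZVP in the gas phase (above the reactant as the data set optimised it on its own). For the balance of the two sides it gives a reaction energy of 0.0 kcal/mol in electronic energy at B3LYP-D3/TZVP in the gas phase (between the molecules of the two sides, each as the data set optimised it on its own). The way back has a reverse barrier of 57.7 kcal/mol in electronic energy at B3LYP-D3/TZVP in the gas phase (above the product as the data set optimised it on its own).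

Verdicts, item by item. On the forming bond: the blind forecast of 2.32 Å for C7-N9 at the transition state is 0.03 Å shorter than the calculated value and counts as a hit. On the breaking bond: the forecast of 2.28 Å for C7-N2 is 0.09 Å shorter than the calculated value and counts as a hit. On the position of the saddle point: the blind forecast that the transition state would be central holds: this is a central transition state. On the barrier: the blind forecast of 45.0 kcal/mol for the barrier in electronic energy at B3LYP-D3/TZVP in the gas phase (above the reactant as the data set optimised it on its own) lies 12.7 kcal/mol under the calculated value.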